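Which bonds have to be made and broken among the labelled atoms of `COC(=O)[C:7](/[CH:6]=[N:8]/c1cccnc1)=[N+:3]=[N-:9]>>COC(=O)[c:7]1[cH:6][n:8](-c2cccnc2)[n:9][n:3]1`?

As drawn, from left to right, this step is a ring closure of an alpha-diazoimine to a 1,2,3-triazole.

One bond has to be made: N8-N9 forms, between the imine nitrogen and the terminal nitrogen of the diazo group. Nothing has to be broken outright, as every atom keeps the neighbours it has as drawn. N8-C6 and C7-N3 drop to single bonds, and C6-C7 gains double-bond character.

What does the reactant carry at these atoms? The reactant `COC(=O)[C:7](/[CH:6]=[N:8]/c1cccnc1)=[N+:3]=[N-:9]` is one open-chain molecule. C7 carries three groups: the methyl ester group, the diazo group through N3, and the imine carbon C6. N3 bears the formal positive charge and N9 the formal negative charge, with N3-N9 drawn as a double bond. C6 carries one hydrogen and is double-bonded to N8.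

What sits on the imine nitrogen? N8 carries a pyridine ring, joined at the position meta to the ring nitrogen. That ring and the methyl ester group lie outside the set of labelled atoms, and both are drawn unchanged on the two sides of the arrow.

What is new in the product? The product `COC(=O)[c:7]1[cH:6][n:8](-c2cccnc2)[n:9][n:3]1` holds a five-membered ring with three nitrogen atoms in a row, and it is drawn with no formal charges. The ring runs from C7 to C6, N8, N9, N3 and back to C7. C7 now bears the ester group, C6 its hydrogen and N8 the pyridine ring, while N9 and N3 bear nothing outside the ring.

On geometries from B3LYP-D3(BJ)/def2-SVP throughout: electronic energies in the gas phase, with barriers from the reactant at its lowest located minimum.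

Between M06-2X/def2-TZVP and ωB97M-V/def2-TZVP this step's barrier moves by -2.3 kcal/mol: from 12.4 kcal/mol to 10.1 kcal/mol. In its class, 71 steps computed alike, the same change comes to -2.4 kcal/mol in the median and to between -2.9 kcal/mol and -1.9 kcal/mol in eight of ten: this step lies inside that span. A next step of this class computed alike: its barrier at M06-2X/def2-TZVP plus the class's median, give or take 0.5 kcal/mol, is what to expect at ωB97M-V/def2-TZVP: it held in eight of ten or more of these steps. For this step the sum is 10.0 kcal/mol and the barrier at ωB97M-V/def2-TZVP 10.1 kcal/mol: 0.1 kcal/mol apart, within the allowance; with nothing added the two barriers lie 2.3 kcal/mol apart; this step is itself among the 71 steps counted.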